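`FC(F)(F)[C:3]#[N+:8][O-:9].CC/[CH:7]=[CH:6]/[N+](=O)[O-]>>CC[C@H:7]1[C:3](C(F)(F)F)=[N:8][O:9][C@@H:6]1[N+](=O)[O-]`

`FC(F)(F)[C:3]#[N+:8][O-:9].O=[N+]([O-])/[CH:6]=[CH:7]/C1CC1>>O=[N+]([O-])[C@H:6]1[O:9][N:8]=[C:3](C(F)(F)F)[C@@H:7]1C1CC1`

The two reactions shown share their class: either one, taken from left to right as drawn, is a 1,3-dipolar cycloaddition of a nitrile oxide to an alkene.

What stays the same in both reactions is the nitrile oxide on the left-hand side: C3 carries a trifluoromethyl group and is triply bonded to N8, which carries O9, with a positive formal charge on N8 and a negative one on O9. The second molecule on the left-hand side of the ethyl member and of the cyclopropyl member is an alkene with a C7-C6 double bond and a nitro group on C6. The right-hand side of each reaction is one molecule, with a ring of five atoms in the sequence C3, N8, O9, C6, C7. Two new bonds stand on that side in both members: C3-C7 forms between the nitrile oxide carbon and one alkene carbon, and O9-C6 forms between the oxygen and the other alkene carbon. C7-C6 drops to a single bond. C3-N8 is a double bond on the right-hand side, and the formal charges on N8 and O9 are gone. No bond between labelled atoms is gone altogether. The changed group is a chain of two carbons in the ethyl member and a ring of three carbons, joined through one of them, in the cyclopropyl member. On each side it sits directly on C7, an atom whose bonds change, and C7 is next to C6, which carries the nitro group.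

A difference of 1.0 kcal/mol or less is too close to call; above that, the lower reaction energy is the more negative or less positive one; one definition serves both members: right-hand side less left-hand side, taken between the separate, relaxed molecules of the two sides; reactants and products keep the structures optimised at B3LYP-D3(BJ)/def2-SVP, at whichever level their energy is computed; gas phase and electronic energy are common to the four reaction energies.

At M06-2X/def2-TZVP the reaction energy of the ethyl member is -50.8 kcal/mol and that of the cyclopropyl member -49.3 kcal/mol: the ethyl member is lower in reaction energy by 1.5 kcal/mol.

For the reaction energy at ωB97M-V/def2-TZVP the calculation returns -54.3 kcal/mol for the ethyl member and -53.2 kcal/mol for the cyclopropyl member; the two differ by 1.1 kcal/mol, with the ethyl member the lower.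

Run the cyclopropyl member's reaction forwards and the ethyl member's backwards, on paper: the energy of that exchange is the cyclopropyl member's reaction energy less the ethyl member's.

The step from M06-2X/def2-TZVP to ωB97M-V/def2-TZVP changes the reaction energy of the ethyl member by -3.5 kcal/mol and that of the cyclopropyl member by -3.9 kcal/mol; the difference was +1.5 kcal/mol and becomes +1.1 kcal/mol: a change of 0.4 kcal/mol.

In this class, where 865 pairs of 961 reactions are counted, by size, reaction energies shift by 4.3 kcal/mol in the median and differences change by 0.3 kcal/mol; eight in ten differences change by no more than 0.7 kcal/mol; a lower member is named at M06-2X/def2-TZVP in 595 pairs; at ωB97M-V/def2-TZVP that member stays lower in 561, gives way in none, and the call is too close in 34; this pair was itself counted.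

Given a further pair from this class, the difference at ωB97M-V/def2-TZVP can be put equal to the one at M06-2X/def2-TZVP, a rule that is off by 0.7 kcal/mol or less eight times out of ten; the lower member stays the lower in 561 of 595 pairs that can be ranked; the 0.3 kcal/mol of a difference compares with 4.3 kcal/mol for a reaction energy on its own: at least double; the counts compare one setting with the other and give no verdict on either level.

This pair's own difference changes by 0.4 kcal/mol between the two settings, within the rule's 0.7 kcal/mol; the ethyl member stays the lower member, at M06-2X/def2-TZVP and at ωB97M-V/def2-TZVP.

How often such an estimate holds was counted on some computed cases of the class; for further cases it may hold less often.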